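`O=[N+]([O-])[C@H:1]([CH2:3][CH:2]=[CH2:4])[CH:6]=[CH2:7]>>O=[N+]([O-])/[CH:1]=[CH:6]\[CH2:7][CH2:4][CH:2]=[CH2:3]`

`C1CC([C@@H:1]([CH2:3][CH:2]=[CH2:4])[CH:6]=[CH2:7])C1>>C1CC(/[CH:1]=[CH:6]\[CH2:7][CH2:4][CH:2]=[CH2:3])C1`

The two reactions shown share their class: either one, taken from left to right as drawn, is a Cope rearrangement.

One change separates the two structures: the nitro member has a nitro group on C1, attached through its nitrogen, and the cyclobutyl member has a cyclobutyl group there, attached through a ring carbon. The rest applies to both members, so I'll note it once. Left-hand side: C1 carries that group, one hydrogen and two carbon arms. One arm is the methylene C3, bonded to C2, with a double bond between C2 and the terminal C4. The other arm is C6, double-bonded to the terminal C7. Right-hand side: one unbranched carbon chain running C1, C6, C7, C4, C2, C3, with the group on its C1 end. New on the right: C4-C7 forms, a single bond joining the two former terminal carbons. Gone from the left: C3-C1 breaks. C1-C6 and C2-C3 each rise to a double bond; C4-C2 and C6-C7 each drop to a single bond. Position of the group: on the left-hand side it sits directly on C1, an end of the breaking C3-C1 bond. On the right-hand side it sits on that same atom, now an end of the C1-C6 double bond.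

Reactants and products keep their gas-phase structures, and the solvent model is applied to these in a single-point calculation; what is compared throughout is the electronic reaction energy at B3LYP-D3(BJ)/def2-SVP; lower means more negative or less positive, and a lower member is named only where the two differ by more than 1.0 kcal/mol; right-hand side less left-hand side, taken between the reactant and the product, each at its lowest located minimum: that is either member's reaction energy.

In the gas phase the reaction energy of the nitro member is 0.7 kcal/mol and that of the cyclobutyl member -1.4 kcal/mol; the two differ by 2.1 kcal/mol, with the cyclobutyl member the lower.

The nitro member's reaction energy in a conductor-like polarizable continuum model of acetonitrile amounts to 0.8 kcal/mol, the cyclobutyl member's to -1.3 kcal/mol; the cyclobutyl member's reaction energy is the lower of the two, by 2.1 kcal/mol.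

The difference, the cyclobutyl member's reaction energy less the nitro member's, is itself a reaction energy: that of a formal exchange, the cyclobutyl member's reaction run forwards and the nitro member's run backwards.

The nitro member's reaction energy shifts by +0.1 kcal/mol between the gas phase and the conductor-like model of acetonitrile; the cyclobutyl member's shifts by +0.1 kcal/mol; the difference is -2.1 kcal/mol both times: unchanged to the tenth.

Within the class (218 counted pairs from 172 reactions), by size, reaction energies shift by 0.3 kcal/mol in the median and differences change by 0.3 kcal/mol; eight in ten differences change by no more than 0.7 kcal/mol; for the 157 pairs that can be ranked in the gas phase, the ranking in the conductor-like model of acetonitrile is the same in 147, reversed in none and too close to call in 10; this pair was itself counted.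

Given a further pair from this class, the difference in the conductor-like model of acetonitrile can be put equal to the one in the gas phase, a rule that is off by 0.7 kcal/mol or less eight times out of ten; of the 157 ranked pairs the ranking survives in 147; for a single reaction energy the median shift, 0.3 kcal/mol, is not above the 0.3 kcal/mol by which a difference changes; the accuracy of the continuum model is not what these counts test.

In this pair the difference is the same to the tenth at both settings, within the rule's 0.7 kcal/mol; in the gas phase as in the conductor-like model of acetonitrile, the lower reaction energy belongs to the cyclobutyl member.

How often such an estimate holds was counted on some computed cases of the class; for further cases it may hold less often.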